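In `O=[C:5]=[C:6](Cl)Cl.CC(C)([Si](C)(C)C)[C:3]#[CH:9]>>CC(C)([Si](C)(C)C)[C:3]1=[CH:9][C:5](=O)[C:6]1(Cl)Cl` I have two bonds to make, C6-C3 and C5-C9, and nothing comes off either molecule. C6 is the ketene carbon with the two chlorines, and C5 is the carbonyl carbon next to it. C3 is the inner alkyne carbon, the one carrying the carbon with two methyl groups and the trimethylsilyl group, and C9 is the end carbon with its hydrogen. C6-C5 drops to a single bond, C9-C3 goes from a triple bond to a double bond, and C3, C9, C5 and C6 close into a four-membered ring with the carbonyl oxygen still on C5. As drawn, from left to right, this step is a [2+2] cycloaddition of a ketene with an alkyne to a cyclobutenone.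

The saddle point and the minima on both sides were optimised at B3LYP-D3(BJ)/def2-SVP, and every other level here is a single point on those geometries. Anyone planning this reaction has two plain questions. How high is the barrier at each level? And how far apart do the numbers lie from one level to the next? The level is B3LYP-D3(BJ)/def2-SVP in the gas phase, the energies are given in electronic energy and a barrier is counted from the separated molecules, unless something else is named.

Take the shifts first, keeping the same functional and swapping the basis set. Going from B3LYP-D3(BJ)/def2-SVP to B3LYP-D3(BJ)/6-31G(d)//B3LYP-D3(BJ)/def2-SVP, in electronic energy in the gas phase, lowers the barrier, counted from the separated molecules, by 2.4 kcal/mol. Next comes another functional on that same basis set. Going from B3LYP-D3(BJ)/def2-SVP to M06-2X/6-31G(d)//B3LYP-D3(BJ)/def2-SVP, in electronic energy in the gas phase, raises the barrier, counted from the separated molecules, by 2.0 kcal/mol. That functional on a second basis set is the next single point. Going from B3LYP-D3(BJ)/def2-SVP to M06-2X/6-311+G(d,p)//B3LYP-D3(BJ)/def2-SVP, in electronic energy in the gas phase, raises the barrier, counted from the separated molecules, by 3.4 kcal/mol. One further functional with its own basis set closes the series. Going from B3LYP-D3(BJ)/def2-SVP to ωB97M-V/def2-TZVP//B3LYP-D3(BJ)/def2-SVP, in electronic energy in the gas phase, raises the barrier, counted from the separated molecules, by 5.4 kcal/mol.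

Now the barriers themselves, beginning with the level that found the geometry. There the step has a 3.5 kcal/mol barrier above the separated molecules, in electronic energy at B3LYP-D3(BJ)/def2-SVP in the gas phase. The others come next, in the same order. Here the calculation has a 1.1 kcal/mol barrier above the separated molecules, in electronic energy at B3LYP-D3(BJ)/6-31G(d)//B3LYP-D3(BJ)/def2-SVP in the gas phase alongside a 6.7 kcal/mol barrier above the complex of the two partners, in electronic energy at B3LYP-D3(BJ)/6-31G(d)//B3LYP-D3(BJ)/def2-SVP in the gas phase. One caution: in a basis of this size each partner borrows the other's basis functions once the two are close, which lowers the complex and the transition state by a few kcal/mol against the separated molecules (basis-set superposition). On to the second functional and its two basis sets. The step has a 5.5 kcal/mol barrier above the separated molecules, in electronic energy at M06-2X/6-31G(d)//B3LYP-D3(BJ)/def2-SVP in the gas phase. With the second basis set, the calculation arrives at a 6.9 kcal/mol barrier above the separated molecules, in electronic energy at M06-2X/6-311+G(d,p)//B3LYP-D3(BJ)/def2-SVP in the gas phase. The end of the series stands at an 8.9 kcal/mol barrier above the separated molecules, in electronic energy at ωB97M-V/def2-TZVP//B3LYP-D3(BJ)/def2-SVP in the gas phase.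

Now the reaction energies for making `CC(C)(C1=CC(=O)C1(Cl)Cl)[Si](C)(C)C`, in the same order of levels. For the geometry's own level and its first single point, the calculation has a -62.6 kcal/mol reaction energy between the separate, relaxed molecules of the two sides, in electronic energy at B3LYP-D3(BJ)/def2-SVP in the gas phase and a -63.0 kcal/mol reaction energy between the separate, relaxed molecules of the two sides, in electronic energy at B3LYP-D3(BJ)/6-31G(d)//B3LYP-D3(BJ)/def2-SVP in the gas phase. The second functional, on its two basis sets, has a -62.2 kcal/mol reaction energy between the separate, relaxed molecules of the two sides, in electronic energy at M06-2X/6-31G(d)//B3LYP-D3(BJ)/def2-SVP in the gas phase and a -58.6 kcal/mol reaction energy between the separate, relaxed molecules of the two sides, in electronic energy at M06-2X/6-311+G(d,p)//B3LYP-D3(BJ)/def2-SVP in the gas phase. The series closes with a -57.5 kcal/mol reaction energy between the separate, relaxed molecules of the two sides, in electronic energy at ωB97M-V/def2-TZVP//B3LYP-D3(BJ)/def2-SVP in the gas phase.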